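`c1coc([C:2]([O:9][CH2:4][C:1]#[CH:7])=[CH2:8])n1`

C2 carries three things: the oxazole ring, attached through the ring carbon that lies between oxygen and nitrogen, the ether oxygen O9, and the methylene carbon C8, which is double-bonded to it. O9 leads on to the methylene carbon C4, and C4 is attached to the alkyne carbon C1, whose triple bond runs to the terminal carbon C7. The reaction as drawn is `c1coc([C:2]([O:9][CH2:4][C:1]#[CH:7])=[CH2:8])n1>>c1coc([C:2](=[O:9])[CH2:8][CH:7]=[C:1]=[CH2:4])n1`. As drawn, from left to right, this step is a propargyl Claisen-type [3,3]-sigmatropic rearrangement to an allene.

Read along the chain, C8, C2, O9, C4, C1 and C7 are six atoms in a row. The new bond C8-C7 forms between the two ends of that row, and O9-C4 breaks; at the transition state the reacting atoms form a ring of six atoms. In the drawn structures C2-O9 rises to a double bond, C8-C2 drops to a single bond, C4-C1 rises to a double bond, and C1-C7 drops from a triple to a double bond.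

The forecaster reasoned that this reorganisation would be pericyclic and would need no intermediate; it concluded that the path would run in one stage. The forecaster judged that a strong carbon-oxygen bond would have to break, and it expected the oxazole ring to lower the barrier slightly. The forecaster argued that growing allenyl character would weaken O9-C4 at an early stage, and it expected O9-C4 to change before C8-C7. The forecaster assumed that the bond formed and the bond broken would be of comparable strength, and it concluded that the transition state would be central.

The calculation can now take over. What follows is electronic energy at B3LYP-D3(BJ)/def2-SVP in the gas phase wherever nothing else is named, with each barrier counted from the minimum at the reactant end of the path. Bond orders are Wiberg bond orders in the IAO basis and charges are IAO charges. On the stages of the path, the blind forecast that the path would run in one stage holds: the path runs in one stage.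

Where does the transition state lie? The transition state comes at 40% of the stretch of the path in which the bonds change. The blind forecast that the transition state would be central does not hold: the two forming and breaking bonds have made 36% of their change in bond order at the transition state, on average: by that measure (under 40% early, over 60% late) it is early; where it lies on the way, in per cent of the stretch, is another measure. Turning to C8-C7 and O9-C4, 40% into the stretch of the path in which the bonds change, the electronic energy at B3LYP-D3(BJ)/def2-SVP in the gas phase stands at 21.6 kcal/mol above the minimum at the reactant end of the path; C8-C7 is 2.07 Å long (bond order 0.41), O9-C4 is 1.66 Å long (0.64).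

A second treatment of the same geometries yields a barrier in electronic energy above the minimum at the reactant end of the path at ωB97M-V/def2-TZVP//B3LYP-D3(BJ)/def2-SVP in the gas phase that comes to 26.0 kcal/mol. The path itself shows a barrier in electronic energy above the minimum at the reactant end of the path at B3LYP-D3(BJ)/def2-SVP in the gas phase that comes to 21.6 kcal/mol. The blind forecast of 30.0 kcal/mol for the barrier in electronic energy above the minimum at the reactant end of the path at B3LYP-D3(BJ)/def2-SVP in the gas phase came out 8.4 kcal/mol too high.

Do C8-C7 and O9-C4 change together or one after the other? C8-C7 is half changed at 45% of the stretch of the path in which the bonds change, and O9-C4 is half changed at 52% of that stretch. The blind forecast that O9-C4 would change before C8-C7 along the path has the numbers leaning against it: they put C8-C7 ahead, though not by enough on every measure for a firm call.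

Staying with C8-C7 and O9-C4, 99% into the stretch of the path in which the bonds change, the electronic energy at B3LYP-D3(BJ)/def2-SVP in the gas phase stands at 11.3 kcal/mol below the minimum at the reactant end of the path; C8-C7 is 1.56 Å long (bond order 0.94), O9-C4 is 2.37 Å long (0.04). The point at 99% of that stretch is not the path's end: its energy stands 16.4 kcal/mol above the minimum at the product end of the path. The step has a -27.7 kcal/mol reaction energy in electronic energy between the minima at the two ends of the path at B3LYP-D3(BJ)/def2-SVP in the gas phase.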